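Look at the two molecules before anything else. In `C[C:9](C)=[N+:4]=[N-:6]`, C9 carries two methyl groups and is bonded to N4, and N6 stands at the open end of the chain. In `Clc1ccc(C[C:1]#[CH:5])cc1`, C5 is the end of the triple bond and keeps its one hydrogen, while C1 carries a methylene group that leads to a chlorophenyl ring.

What do these two make? Here is the step as drawn: `C[C:9](C)=[N+:4]=[N-:6].Clc1ccc(C[C:1]#[CH:5])cc1>>C[C:9]1(C)[N:4]=[N:6][C:1](Cc2ccc(Cl)cc2)=[CH:5]1`. The step drawn here, read from left to right, is a 1,3-dipolar cycloaddition of a diazo compound to an alkyne.

Now read the two sides against each other. C9-C5 forms and N6-C1 forms, so two new bonds close a ring of five atoms: C9, N4, N6, C1 and C5. C9-N4 drops to a single bond. C5-C1 is drawn triple on the left and double on the right. The two methyl groups stay on C9, and the chlorophenyl-bearing methylene stays on C1.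

At the saddle point, the reacting atoms form a ring of five atoms. That saddle point and the minima on both sides were optimised at B3LYP-D3(BJ)/def2-SVP, and the four other levels you will meet are single points on those geometries. So you have three questions. What does each change of level do to the barrier? How high is the barrier at each level? And what reaction energy does each level give?

Energies are given in electronic energy at B3LYP-D3(BJ)/def2-SVP in the gas phase and a barrier is counted from the separated molecules, unless something else is named.

Take the shifts first, one level after another. With B3LYP-D3(BJ)/def2-SVP as the reference, B3LYP/6-31G(d)//B3LYP-D3(BJ)/def2-SVP gives a barrier, counted from the separated molecules, that is 6.1 kcal/mol higher, in electronic energy in the gas phase. Next, with B3LYP-D3(BJ)/def2-SVP as the reference, PBE0-D3(BJ)/def2-TZVP//B3LYP-D3(BJ)/def2-SVP gives a barrier, counted from the separated molecules, that is 1.3 kcal/mol higher, in electronic energy in the gas phase. And the third level? Here, with B3LYP-D3(BJ)/def2-SVP as the reference, M06-2X/6-311+G(d,p)//B3LYP-D3(BJ)/def2-SVP gives a barrier, counted from the separated molecules, that is 2.6 kcal/mol higher, in electronic energy in the gas phase. For the fourth, with B3LYP-D3(BJ)/def2-SVP as the reference, ωB97X-D/def2-SVP//B3LYP-D3(BJ)/def2-SVP gives a barrier, counted from the separated molecules, that is 3.1 kcal/mol higher, in electronic energy in the gas phase.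

What are the barriers themselves? The reference is a 9.0 kcal/mol barrier at B3LYP-D3(BJ)/def2-SVP in the gas phase, in electronic energy, above the separated molecules. In the same order of levels, the calculation then arrives at a 15.1 kcal/mol barrier at B3LYP/6-31G(d)//B3LYP-D3(BJ)/def2-SVP in the gas phase, in electronic energy, above the separated molecules. Next comes a 10.3 kcal/mol barrier at PBE0-D3(BJ)/def2-TZVP//B3LYP-D3(BJ)/def2-SVP in the gas phase, in electronic energy, above the separated molecules. After that stands an 11.6 kcal/mol barrier at M06-2X/6-311+G(d,p)//B3LYP-D3(BJ)/def2-SVP in the gas phase, in electronic energy, above the separated molecules. The series closes with a 12.1 kcal/mol barrier at ωB97X-D/def2-SVP//B3LYP-D3(BJ)/def2-SVP in the gas phase, in electronic energy, above the separated molecules.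

Now turn to the two ends of the step, the separate reactants and the ring product. The reference is a -57.5 kcal/mol reaction energy at B3LYP-D3(BJ)/def2-SVP in the gas phase, in electronic energy, between the separate, relaxed molecules of the two sides. The first single point yields a -54.0 kcal/mol reaction energy at B3LYP/6-31G(d)//B3LYP-D3(BJ)/def2-SVP in the gas phase, in electronic energy, between the separate, relaxed molecules of the two sides. Next comes a -62.5 kcal/mol reaction energy at PBE0-D3(BJ)/def2-TZVP//B3LYP-D3(BJ)/def2-SVP in the gas phase, in electronic energy, between the separate, relaxed molecules of the two sides. After that stands a -58.5 kcal/mol reaction energy at M06-2X/6-311+G(d,p)//B3LYP-D3(BJ)/def2-SVP in the gas phase, in electronic energy, between the separate, relaxed molecules of the two sides. The series closes with a -63.5 kcal/mol reaction energy at ωB97X-D/def2-SVP//B3LYP-D3(BJ)/def2-SVP in the gas phase, in electronic energy, between the separate, relaxed molecules of the two sides.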